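What the forecaster could see was the drawing of the step: the structures, the bonds that change, the level and the medium. What it could not see was any number of the calculation. The step as drawn is `[CH:4]#[N+:3][S-:6].C[C:9](C)=[CH:1]c1ncco1>>C[C:9]1(C)[S:6][N:3]=[CH:4][C@@H:1]1c1ncco1`.

As drawn, from left to right, this step is a 1,3-dipolar cycloaddition of a nitrile sulfide to an alkene.

Partner A is `[CH:4]#[N+:3][S-:6]`, which bears N3, C4 and S6, and partner B is `C[C:9](C)=[CH:1]c1ncco1`, which bears C1 and C9.

What does the drawing itself tell? In partner A the chain runs from C4 through N3 to S6. C4 is triply bonded to N3, with a positive charge drawn on N3 and a negative charge on S6. In partner B, C1 and C9 share a double bond; C9 carries two methyl groups and C1 carries the oxazolyl ring. Two bonds form, C4-C1 and S6-C9, and the drawn C1-C9 double bond drops to a single bond. The product holds a five-membered ring. In that ring the drawing has a double bond between N3 and C4.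

Where should the two new bonds stand at the saddle point? The forecaster reasoned that C4-C1 would be a short bond between carbon atoms. It expected the sulfur end to trail, with S6-C9 still long. Both bonds should remain some way from their final lengths, so the transition state should sit early on the path.

How high should the barrier be? The forecaster reasoned that a nitrile sulfide is a high-energy dipole. It expected a small gap between the frontier orbitals of this dipole and those of the alkene. Counted from the weakly bound complex, the cost should lie mainly in lost translational and rotational freedom (a mistake by the forecaster, since most of that loss has already occurred on forming the complex) and in the distortion of both partners. The two methyl groups on C9 should add only a little since sulfur should lag. The forecaster concluded with one figure for the free-energy barrier.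

Now the lengths. The optimised saddle point has a C4-C1 distance of 2.20 Å at the transition state. The forecast of 2.20 Å for C4-C1 is exactly the calculated value and counts as a hit. At the sulfur end the same structure shows an S6-C9 distance of 2.77 Å. The forecast of 2.70 Å for S6-C9 is 0.07 Å shorter than the calculated value and counts as a hit. For comparison there are a C4-C1 distance of 1.52 Å at the product end of the path and an S6-C9 distance of 1.88 Å.

By bond order is meant the Wiberg bond order in the IAO basis, by charge the IAO charge, at B3LYP-D3(BJ)/def2-SVP. How far have the bonds come at the saddle point? The two new bonds appear as C4-C1 with a bond order of 0.30 at the transition state and S6-C9 with a bond order of 0.26. The two bonds already present in the partners appear as C4-N3 with a bond order of 2.23 and C1-C9 with a bond order of 1.48. C4-C1 stands at 31% of its change in bond order, and S6-C9 stands at 28% of its change in bond order. On average the two forming bonds stand at 30% of their change in bond order. The blind forecast that the transition state would be early holds: the saddle point is early.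

What does it cost to bring the partners into this shape? Unless something else is named, an energy here is a free energy (low modes after Grimme, 1 M) at ωB97M-V/def2-TZVP on geometries from B3LYP-D3(BJ)/def2-SVP in the gas phase, and a barrier is counted from the complex of the two partners. The distortion terms are electronic, and partner A needs 15.7 kcal/mol of electronic energy to distort partner A into its transition-state shape at B3LYP-D3(BJ)/def2-SVP in the gas phase. Partner B needs 8.2 kcal/mol of electronic energy to distort partner B into its transition-state shape at B3LYP-D3(BJ)/def2-SVP in the gas phase. Against these the calculation sets an electronic interaction energy of -16.8 kcal/mol between the two distorted partners at the transition state at B3LYP-D3(BJ)/def2-SVP in the gas phase. The 15.7 kcal/mol of electronic energy to distort partner A, the 8.2 kcal/mol of electronic energy to distort partner B and the electronic interaction energy of -16.8 kcal/mol between them add up to the barrier of 7.1 kcal/mol in electronic energy above the separated molecules at B3LYP-D3(BJ)/def2-SVP in the gas phase.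

What does the whole step deliver? The calculation assigns it a reaction energy of -33.4 kcal/mol in free energy (low modes after Grimme, 1 M) between the minima at the two ends of the path at ωB97M-V/def2-TZVP//B3LYP-D3(BJ)/def2-SVP in the gas phase.

How high, then, is the climb in free energy? The calculation arrives at a barrier in free energy (low modes after Grimme, 1 M) above the complex of the two partners at ωB97M-V/def2-TZVP//B3LYP-D3(BJ)/def2-SVP in the gas phase that comes to 20.7 kcal/mol. The blind forecast of 16.0 kcal/mol for the barrier in free energy (low modes after Grimme, 1 M) above the complex of the two partners at ωB97M-V/def2-TZVP//B3LYP-D3(BJ)/def2-SVP in the gas phase lies 4.7 kcal/mol under the calculated value.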